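`C[C@@:7](C=O)([CH3:6])[N+:4](C)(C)[O-:8]`

H6-O8 has to form, while H6-C6 and C7-N4 have to break, and C6-C7 rises to a double bond. The reactant is `C[C:7]([CH3:6])(C=O)[N+:4](C)(C)[O-:8]`. Its C7 carries a methyl group, a formyl group, the methyl carbon C6 and the nitrogen N4. N4 bears two further methyl groups and a formal positive charge, and its neighbour O8 bears the formal negative charge. In this one step H6 passes from C6 to O8 and N4 leaves C7. That gives `C=C(C)C=O` and `CN(C)O`, two neutral molecules.

Where was the saddle point of this step found? It and the minima on both sides were optimised at B3LYP-D3(BJ)/def2-SVP in gas phase, and at the saddle point the formyl C=O is s-trans to the forming C6-C7 double bond. The other two levels, ωB97M-V/def2-TZVP and ωB97X-D/6-311+G(d,p), are single points on those geometries.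

That leaves three open questions. What does each of the two single-point levels do to the barrier? What barrier stands at each level? And what energy does each level give for the whole step?

Start with the convention for counting: barriers are counted from the reactant at its lowest located minimum; unless something else is named they are given in electronic energy, in the gas phase, at B3LYP-D3(BJ)/def2-SVP.

Now the first single-point level. In the calculation, going from B3LYP-D3(BJ)/def2-SVP to ωB97M-V/def2-TZVP//B3LYP-D3(BJ)/def2-SVP, in electronic energy in the gas phase, raises the barrier, counted from the reactant at its lowest located minimum, by 14.3 kcal/mol.

The second single-point level comes next. Here, going from B3LYP-D3(BJ)/def2-SVP to ωB97X-D/6-311+G(d,p)//B3LYP-D3(BJ)/def2-SVP, in electronic energy in the gas phase, raises the barrier, counted from the reactant at its lowest located minimum, by 10.9 kcal/mol.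

How high, then, is the barrier itself at each level? Taken in the same order, the barrier in electronic energy above the reactant at its lowest located minimum in the gas phase, always with the saddle point and the minima on both sides as optimised at B3LYP-D3(BJ)/def2-SVP, comes to 9.6 kcal/mol at B3LYP-D3(BJ)/def2-SVP, 24.0 kcal/mol at ωB97M-V/def2-TZVP and 20.5 kcal/mol at ωB97X-D/6-311+G(d,p).

What remains is the energy of the whole step, from the one reactant to the two products. The calculation arrives at a reaction energy in electronic energy between the separate, relaxed molecules of the two sides at B3LYP-D3(BJ)/def2-SVP in the gas phase that comes to 0.7 kcal/mol.

The first single-point level yields a reaction energy in electronic energy between the separate, relaxed molecules of the two sides at ωB97M-V/def2-TZVP//B3LYP-D3(BJ)/def2-SVP in the gas phase that comes to 1.6 kcal/mol.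

The second brings a reaction energy in electronic energy between the separate, relaxed molecules of the two sides at ωB97X-D/6-311+G(d,p)//B3LYP-D3(BJ)/def2-SVP in the gas phase that comes to 1.7 kcal/mol.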